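`Br[c:4]1o[cH:2][cH:1][cH:5]1.FC(F)[CH:7]=[O:9]`

The reacting carbon C4 of each furan bears the group that varies, the reacting carbon C2 bears a hydrogen, and the carbonyl carbon C7 of the aldehyde `O=CC(F)F` bears a hydrogen and a difluoromethyl group. C2 and C4 flank the ring oxygen, C1 is joined to C2, and C5 is joined to C4. The bromo member shows the whole change as drawn: `Br[c:4]1o[cH:2][cH:1][cH:5]1.FC(F)[CH:7]=[O:9]>>FC(F)[C@@H:7]1[C@@H:2]2O[C@@:4](Br)([CH:5]=[CH:1]2)[O:9]1`. C2-C7 and C4-O9 form, and the reacting atoms C2, C1, C5, C4, O9 and C7 make up a ring of six atoms at the transition state. In the drawn product C1-C5 rises to a double bond, C2-C1 and C5-C4 drop to single bonds, and C7-O9 drops to a single bond.

The five furans are `Brc1ccco1` for the bromo member, `CC(=O)Nc1ccco1` for the acetamido member, `CSc1ccco1` for the methylthio member, `CCc1ccco1` for the ethyl member and `COc1ccco1` for the methoxy member. What differs is the atom bound to position 4: bromine in the bromo member, nitrogen in the acetamido member, sulfur in the methylthio member, carbon in the ethyl member and oxygen in the methoxy member. The methoxy and methylthio groups each join through an atom that carries a methyl group. The acetamido nitrogen carries a hydrogen and a carbonyl group. In every member that first atom of the group sits directly on a reacting carbon.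

The forecaster reasoned that positive charge would build up on the furan fragment and reach C4. The barrier should then fall with the power of the group on C4 to stabilize a developing cation. The forecaster expected that the methoxy group would give the lowest barrier as the strongest lone-pair donor. The forecaster thought that the methylthio group would come second, with a sulfur lone pair that should be somewhat less effective than an oxygen one. The acetamido group should come third, and its nitrogen lone pair should be partly tied up with its own carbonyl. The forecaster judged that the ethyl group would be only a weak donor and would leave a barrier above those of the methoxy, methylthio and acetamido groups. The forecaster reasoned that the bromo group would make the furan a poorer diene and would give the highest barrier.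

The setting, unless another is named: electronic energy, ωB97M-V/def2-TZVP//B3LYP-D3(BJ)/def2-SVP, the gas phase, with a barrier measured from the separated molecules. Turning to the barriers, the blind forecast that the barriers would rise in the order the methoxy member, the methylthio member, the acetamido member, the ethyl member and the bromo member does not hold: in rising order of the barrier in electronic energy above the separated molecules at ωB97M-V/def2-TZVP//B3LYP-D3(BJ)/def2-SVP in the gas phase: the methoxy member, 7.9 kcal/mol; the acetamido member, 11.0 kcal/mol; the methylthio member, 13.6 kcal/mol, and the ethyl member, 14.3 kcal/mol, about the same; the bromo member, 17.8 kcal/mol. The calculation finds a range of 9.9 kcal/mol between the lowest and the highest value of the barrier in electronic energy above the separated molecules at ωB97M-V/def2-TZVP//B3LYP-D3(BJ)/def2-SVP in the gas phase in the series. Beside it stands a range of 10.7 kcal/mol between the lowest and the highest value of the barrier in electronic energy above the separated molecules at B3LYP-D3(BJ)/def2-SVP in the gas phase in the series.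

The first quantity to set beside the barriers is the reaction energy. In rising order of the reaction energy in electronic energy between the separate, relaxed molecules of the two sides at ωB97M-V/def2-TZVP//B3LYP-D3(BJ)/def2-SVP in the gas phase: the methoxy member, -13.1 kcal/mol; the acetamido member, -8.9 kcal/mol, and the ethyl member, -8.3 kcal/mol, about the same; the bromo member, -6.5 kcal/mol, and the methylthio member, -6.3 kcal/mol, about the same. Does the reaction energy go along with the barrier here?

Among the five members, in every pair that differs in both, the lower barrier in electronic energy above the separated molecules at ωB97M-V/def2-TZVP//B3LYP-D3(BJ)/def2-SVP in the gas phase goes with the lower reaction energy between the separate, relaxed molecules of the two sides; in two further pairs the barrier differs though the reaction energy does not.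

A distance at the transition state is the next quantity. In rising order of the length of C4-O9 at the transition state: the bromo member, 2.08 Å, and the ethyl member, 2.08 Å, about the same; the acetamido member, 2.16 Å, and the methylthio member, 2.16 Å, about the same; the methoxy member, 2.22 Å. And the C4-O9 distance at the transition state, does it go along with the barrier?

Among the five members, in every pair that differs in both, the lower barrier in electronic energy above the separated molecules at ωB97M-V/def2-TZVP//B3LYP-D3(BJ)/def2-SVP in the gas phase goes with the longer C4-O9 distance at the transition state; in two further pairs the barrier differs though that distance does not.

Attention now turns to the second new bond. The optimised structures show a C2-C7 distance of 1.78 Å at the transition state of the methylthio member, a C2-C7 distance of 1.81 Å at the transition state of the acetamido member and a C2-C7 distance of 1.86 Å at the transition state of the ethyl member. Alongside these stand a C2-C7 distance of 1.84 Å at the transition state of the methoxy member and a C2-C7 distance of 1.84 Å at the transition state of the bromo member.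

Bond orders give a second view of the same structures. By bond order is meant the Wiberg bond order in the IAO basis, at B3LYP-D3(BJ)/def2-SVP. The transition state is central in all five members. Three members give the reading on both new bonds. C2-C7 has covered 70% of the way to its product bond order at the transition state of the methylthio member, and C4-O9 has covered 31% of the way to its product bond order. In the next case, C2-C7 has covered 62% of the way to its product bond order at the transition state of the methoxy member, and C4-O9 has covered 24% of the way to its product bond order. Finally, C2-C7 has covered 63% of the way to its product bond order at the transition state of the bromo member, and C4-O9 has covered 34% of the way to its product bond order.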